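Bonds to be made in `FC(F)(F)c1ccc([N:3]=[N+:4]=[N-:7])cc1.OC[C:5]#[CH:1]>>OC[c:5]1[n:3](-c2ccc(C(F)(F)F)cc2)[n:4][n:7][cH:1]1`: N3-C5 and N7-C1, with C5-C1, N3-N4 and N4-N7 as the existing bonds that change their order.

As drawn, from left to right, this step is a 1,3-dipolar cycloaddition of an azide to an alkyne.

The azide is `[N-:7]=[N+:4]=[N:3]c1ccc(C(F)(F)F)cc1`, a benzene ring with the azide group on one carbon and the trifluoromethyl group para to it. Its three nitrogens form a chain: N3 is bonded to the ring carbon and double-bonded to N4, N4 carries the formal plus charge and is double-bonded to N7, and N7 is the end atom, with the formal minus charge. The alkyne is `[CH:1]#[C:5]CO`, propargyl alcohol. C1 stands at the open end of its triple bond and bears one hydrogen; C5, the other alkyne carbon, bears the hydroxymethyl group.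

The two ends of the azide chain pair with the two carbons of the triple bond. N3, the nitrogen bearing the aryl group, bonds to C5, the alkyne carbon bearing the hydroxymethyl group. N7, bonded to N4 alone, bonds to C1, the carbon with the hydrogen. No atom leaves either molecule, and no bond is cut. C5-C1 is the triple bond of the alkyne on the left and a ring bond on the right; N3-N4 and N4-N7 are double bonds of the azide on the left and ring bonds on the right.

The product, `OC[c:5]1[cH:1][n:7][n:4][n:3]1-c1ccc(C(F)(F)F)cc1`, has one new ring of five atoms, a triazole made of N3, N4, N7, C1 and C5. The aryl group on N3 and the hydroxymethyl group on C5 now stand on neighbouring ring atoms, and C1 holds its hydrogen.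

The geometries come from B3LYP-D3(BJ)/def2-SVP; the barriers, electronic energies in the gas phase, count from the separated molecules. From B3LYP-D3(BJ)/def2-SVP to B3LYP-D3(BJ)/def2-TZVP this step's barrier goes from 9.8 kcal/mol to 15.0 kcal/mol: by +5.2 kcal/mol. For that change the class's median is +3.6 kcal/mol over 125 steps computed alike; eight of ten lie between +3.0 kcal/mol and +4.8 kcal/mol; this step lies over the upper end of that span. What to allow for on a next step of this class computed alike: 1.2 kcal/mol around the barrier at B3LYP-D3(BJ)/def2-SVP with the class's median added, as in eight of ten or more of these steps. On this step itself 9.8 kcal/mol with the median added gives 13.4 kcal/mol, 1.6 kcal/mol from the 15.0 kcal/mol at B3LYP-D3(BJ)/def2-TZVP: outside that allowance.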